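Start with the imine `C/[CH:4]=[N:3]/c1ccc(OC(F)(F)F)cc1`. Its carbon, C4, carries a methyl group and one hydrogen. Its nitrogen, N3, carries a benzene ring and no hydrogen at all, and C4 and N3 are joined by a double bond. The ring bears a trifluoromethoxy group directly across from the point where N3 is attached. The other molecule is `[BH3-:6][NH3+:9]`. B6 carries three hydrogens, one of them H6, and N9 carries three hydrogens, one of them H9. B6 and N9 are joined by a single bond, and as drawn B6 bears a formal negative charge and N9 a formal positive one. This molecule contains no carbon, and its two reacting atoms carry nothing except hydrogens and each other.

The reaction as drawn is `[BH3-:6][NH3+:9].C/[CH:4]=[N:3]/c1ccc(OC(F)(F)F)cc1>>[BH2:6][NH2:9].C[CH2:4][NH:3]c1ccc(OC(F)(F)F)cc1`.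

As drawn, from left to right, this step is a transfer of two hydrogens from an amine borane to an imine.

Follow the two named hydrogens through the drawing. H9 starts on N9 and ends on N3, so H9-N9 breaks and H9-N3 forms. H6 starts on B6 and ends on C4, so B6-H6 breaks and H6-C4 forms. That makes two bonds that form and two that break, and all four are bonds to hydrogen. The hydrogen taken from nitrogen goes to nitrogen, and the hydrogen taken from boron goes to carbon. C4-N3 drops to a single bond, and the two atoms stay attached to each other.

Now look at what comes out. The imine has become the amine `C[CH2:4][NH:3]c1ccc(OC(F)(F)F)cc1`. In it, N3 holds the former H9, the benzene ring and C4, while C4 holds its methyl group, its original hydrogen and the former H6. Together, C4 and the methyl group now form an ethyl group on N3. The ring and its trifluoromethoxy group are drawn unchanged on both sides of the arrow. The amine borane has become `[BH2:6][NH2:9]`, in which B6 and N9 each keep two hydrogens. The formal charges are gone from the drawing, and the link between B6 and N9 is drawn as a single line on both sides. The groups next to the reacting atoms are therefore the methyl group on C4 and the benzene ring on N3.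

At B3LYP-D3(BJ)/def2-SVP in the gas phase: electronic energies, counted from the complex of the two partners; a bond's progress is the share made of its change in Wiberg bond order between the path's two ends. 15.2 kcal/mol up to the saddle point, -25.4 kcal/mol from end to end of the path. At the saddle point H9-N3 measures 1.43 Å (bond order 0.32), H6-C4 measures 1.40 Å (bond order 0.43), H9-N9 measures 1.18 Å (bond order 0.57) and B6-H6 measures 1.39 Å (bond order 0.51). 39%: so far, on the mean, the four forming and breaking bonds have come at the saddle point; over 36 steps of the class, computed alike, the median is 38%, and the middle eight tenths run from 36% to 41%: this step lies inside that span. Halved at the median of their reaction energies, -19.1 kcal/mol, these steps show a median of 38% at the saddle points of the more downhill half and of 38% in the other half: within a point of each other: in this class the two halves do not part; this step is of the more downhill half. Taken class by class, 87 classes computed alike: the classes' saddle points lie at a median of 27% in the third with the most downhill median reaction energies (-107.9 kcal/mol to -31.5 kcal/mol), 39% in the middle third, 51% in the third at the uphill end (-9.5 kcal/mol to +39.7 kcal/mol); this step's class, at -19.1 kcal/mol, belongs to the middle third; for related steps textbooks know this direction, the more downhill the earlier the saddle point, as the Hammond postulate. A next step of this step's class has 3 points to allow for around the class's median: eight of ten or more of its steps keep within that.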